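Student: Here is my step, `CN([C:1]([O:4][C:7]([CH3:3])(C)C)=[O:5])c1c(=O)n(C)nc(c1C=C)C>>C(c1c(N([C:1](=[O:4])[OH:5])C)c(=O)n(C)nc1C)=C.C[C:7](C)=[CH2:3]`. What has to change, and what does it cost?

Tutor: Begin with the bonds that have to be made and broken. O5-H3 forms, O4-C7 breaks and C3-H3 breaks. Now read the labels on the reactant. H3 is bonded to C3, a methyl carbon of the tert-butyl group. C3 is bonded to C7, and C7 carries two further methyl groups and O4. O4 is bonded to C1, and C1 carries O5 as its doubly bonded oxygen. The third group on C1 is a nitrogen. That nitrogen bears a methyl group and a ring with a vinyl group on it. This is a loss of isobutene from a tert-butyl carbamate.

The drawn structures show more than those three bonds. C1-O5 falls to a single bond, C1-O4 turns into a double bond, and C7-C3 turns into a double bond. That leaves some questions open. How far has O4 moved from C7 at the saddle? Does H3 stand nearer to C3 or to O5 there? And how do the carbon-oxygen bonds around C1 look at that point?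

For the two bonds that break, take the reactant as the reference: the computation shows O4-C7 measuring 1.46 Å at the reactant end and a C3-H3 distance of 1.09 Å at the path's start. The computed saddle point has lengths of 1.36 Å for O5-H3 and 2.12 Å for O4-C7 and 1.27 Å for C3-H3. The new bond comes out with O5-H3 at 0.98 Å in the path's last minimum.

Lengths are one measure of these bonds; how much bonding does each one carry? Here, Wiberg bond orders were computed with GFN2-xTB. The bonds around the moving hydrogen and the departing oxygen show O5-H3 with a bond order of 0.31 in the transition state, C3-H3 with a bond order of 0.52 and O4-C7 with a bond order of 0.24. What about the pair on C1, drawn with their double and single bonds swapped between the two sides? The computed structure has C1-O5 with a bond order of 1.34 and C1-O4 with a bond order of 1.41. Between C7 and C3, drawn single on the left and double on the right, the same structure has C7-C3 with a bond order of 1.36.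

That brings us to your question of cost. The structures and energies rest on a neural network potential named OrbMol v2. The potential was fitted to ωB97M-V in def2-TZVPD. The electronic energies were corrected by a small network taught on like steps at the potential's target DFT level. For what comes next, values are gas-phase electronic energy, counted from the minimum on the reactant side. How high is the step? The calculation puts on it a 42.2 kcal/mol barrier. And where do the products lie? The step comes with an 11.5 kcal/mol reaction energy, between the two end minima, the products staying together as one complex. The path was followed from a single starting conformer. Zero-point energy is left out of the electronic energies, while a hydrogen moves in this step.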